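What has to change, bond by bond, in the step `O=[N+]([O-])c1ccc(-[n:4]2[c:7](=O)[o:8][c:5](-c3ccccc3)[n:3]2)cc1>>O=[C:7]=[O:8].O=[N+]([O-])c1ccc([N-:4][N+:3]#[C:5]c2ccccc2)cc1`, and how high is its barrier?

As drawn, from left to right, this step is a loss of carbon dioxide from a 1,3,4-oxadiazol-2(3H)-one to a nitrile imine.

N4 carries a phenyl ring with a nitro group in the para position, and C5 carries an unsubstituted phenyl ring. C7 carries a carbonyl oxygen outside the ring, the one oxygen of the carbonyl unit that has no label. The reactant is a single neutral molecule, and its ring has five members: two nitrogens, two carbons and one oxygen. Going round the ring, the atoms run N3, N4, C7, O8, C5 and back to N3. N4 has three neighbours, namely N3, C7 and a carbon of its aryl group, and it bears no hydrogen. O8 links the carbonyl carbon C7 to C5, and C5 is drawn with a double bond to N3.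

Two bonds break, and both of them lie in the ring: C5-O8 and N4-C7. No new bond between separate atoms forms as drawn. C7-O8 rises to a double bond, and C5-N3 rises to a triple bond. The ring is cut at two places, which leaves two separate molecules. C7 ends up in carbon dioxide, with a double bond to each of its two oxygens. The other product is an open chain in which C5 bears the phenyl group and a triple bond to N3, N3 bears a positive formal charge, and N4 bears a negative formal charge and the nitrophenyl group.

Both barriers count from the reactant at its lowest located minimum, at B3LYP-D3(BJ)/def2-SVP in the gas phase, with geometries and harmonic frequencies of that level; in this class one molecule passes through the saddle point.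

The energy that vibrations keep at absolute zero, the zero-point energy, differs between starting point and saddle point: that difference is added.

52.3 kcal/mol in electronic energy, 49.0 kcal/mol with zero-point energy: a correction of -3.3 kcal/mol.

83 reactions counted for the class: a median correction of -3.3 kcal/mol, four in five between -3.6 kcal/mol and -3.0 kcal/mol.

Taking 3.3 kcal/mol off the electronic barrier of each of these reactions gave the one with zero-point energy to within 0.3 kcal/mol in at least four cases in five: the margin to keep.

52.3 kcal/mol less 3.3 kcal/mol leaves 49.0 kcal/mol; computed: 49.0 kcal/mol; the gap, 0.0 kcal/mol, lies inside the margin.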